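A: In the ring on the left of `CC(C)C[C:9]1=[CH:1][C@@H:4](C)[O:5][C:6](=O)[CH2:3]1>>CC(C)C[C:9](/[CH:1]=[CH:4]/C)=[CH2:3].O=[C:6]=[O:5]`, an isobutyl group sits on C9, a methyl group on C4 and a carbonyl oxygen on C6, while C3 is a methylene between C6 and C9. C1 bears a hydrogen and is joined to C9 by the ring's double bond. O5 links C4 to C6. The ring has six atoms: C9, C1, C4, O5, C6 and C3.

B: Which bonds must change to reach the right-hand side?

A: Two bonds break, C3-C6 and C4-O5. C3-C9 rises to a double bond, C1-C4 rises to a double bond, O5-C6 rises to a double bond, and C9-C1 drops to a single bond. The carbon dioxide carries away C6, O5 and the carbonyl oxygen. What stays behind keeps the isobutyl group on C9, with C3 as a methylene end and the methyl group on C4. As drawn, from left to right, this step is a retro-hetero-Diels-Alder loss of carbon dioxide from a 3,6-dihydro-2-pyranone to a diene.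

B: Where was the saddle point of this step located, and on which geometries do the other levels stand?

A: The saddle point and the minima on both sides were optimised at B3LYP-D3(BJ)/def2-SVP. M06-2X/6-311+G(d,p) and ωB97M-V/def2-TZVP are single points on those geometries. The level is B3LYP-D3(BJ)/def2-SVP in the gas phase and the energies are given in electronic energy, unless something else is named; a barrier is counted from the reactant at its lowest located minimum.

B: So one saddle point, three levels. How far apart do the barriers lie, and in which direction does each single point shift the number? Take them one at a time.

A: Starting with the first of them, going from B3LYP-D3(BJ)/def2-SVP to M06-2X/6-311+G(d,p)//B3LYP-D3(BJ)/def2-SVP, in electronic energy in the gas phase, raises the barrier, counted from the reactant at its lowest located minimum, by 5.7 kcal/mol.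

B: And the second one?

A: For this one, going from B3LYP-D3(BJ)/def2-SVP to ωB97M-V/def2-TZVP//B3LYP-D3(BJ)/def2-SVP, in electronic energy in the gas phase, raises the barrier, counted from the reactant at its lowest located minimum, by 5.1 kcal/mol.

B: What are the barriers themselves, level by level?

A: On the geometries optimised at B3LYP-D3(BJ)/def2-SVP, the saddle point's and those of the minima on both sides, the barrier in electronic energy above the reactant at its lowest located minimum in the gas phase comes to 34.3 kcal/mol at B3LYP-D3(BJ)/def2-SVP, 39.9 kcal/mol at M06-2X/6-311+G(d,p) and 39.4 kcal/mol at ωB97M-V/def2-TZVP.

B: What is the reaction energy at each of the three levels?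

A: From the ring to the products, the calculation finds a 4.3 kcal/mol reaction energy in electronic energy between the separate, relaxed molecules of the two sides at B3LYP-D3(BJ)/def2-SVP in the gas phase. Next stands a 4.5 kcal/mol reaction energy in electronic energy between the separate, relaxed molecules of the two sides at M06-2X/6-311+G(d,p)//B3LYP-D3(BJ)/def2-SVP in the gas phase. Then comes a 4.4 kcal/mol reaction energy in electronic energy between the separate, relaxed molecules of the two sides at ωB97M-V/def2-TZVP//B3LYP-D3(BJ)/def2-SVP in the gas phase.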